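Let us take the board and begin with what the forecaster has in front of it: the structures, the bonds that change, the level, the medium and the questions asked. It has no number from the calculation, neither an energy nor a length. We draw what it saw: `[C-:6]#[O+:3].C[NH:2]/[CH:9]=N\O>>C[NH:2][C:6](=[O:3])/[CH:9]=N\O`. Partner A is `[C-:6]#[O+:3]`, which bears O3 and C6, and partner B is `C[NH:2]/[CH:9]=N\O`, which bears N2 and C9.

Reading the drawing slowly, we see N2 carrying a methyl group and a hydrogen. C9 carries a hydrogen and a double bond to a nitrogen with a hydroxyl group. In the product, C6 stands between N2 and C9 and keeps O3. So C6-C9 forms, N2-C6 forms and N2-C9 breaks.

Let us follow the forecaster from here. The forecaster pictured N2, C6 and C9 as a three-centre arrangement at the top of the climb. The forecaster reasoned that conjugation would make N2-C9 short and strong. The forecaster judged partner A to be a weak nucleophile and a weak electrophile at C6, with no metal or acid to polarize it. The forecaster inferred its barrier from the lost conjugation and the missing catalyst. The forecaster reasoned that N2-C9 would have to stretch a good way and that both new bonds would have to develop on the way to the top; it concluded that the transition state would be late. N2-C6 should be fairly short by then, close to a stretched single bond, and N2-C9 should lie beyond a normal single bond without having gone completely.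

Now we turn to the calculation and take one question at a time. What kind of point are we standing on? The optimised structure has a single imaginary frequency of 631i cm-1. Along the path the bonds change in one stage.

How long are the bonds up there? We begin with the breaking bond. The drawn single bond starts with N2-C9 at 1.37 Å at the reactant end of the path. Next on the board goes N2-C9 at 1.65 Å at the transition state. For this bond, the forecast of 1.98 Å for N2-C9 is 0.33 Å longer than the calculated value.

The forming bond to nitrogen appears in the calculation as N2-C6 at 1.71 Å. The forecast of 1.72 Å for N2-C6 is 0.01 Å longer than the calculated value and counts as a hit. We write beside it N2-C6 at 1.36 Å at the product end of the path. For the carbon-carbon bond we put up C6-C9 at 1.58 Å at the transition state and C6-C9 at 1.51 Å at the product end of the path.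

Lengths alone leave us wanting a second scale, so we agree on one: by bond order is meant the Wiberg bond order in the IAO basis, by charge the IAO charge, at B3LYP-D3(BJ)/def2-SVP. At the saddle point the calculation has a C6-C9 bond order of 0.77 at the transition state, an N2-C6 bond order of 0.64 and an N2-C9 bond order of 0.65. The carbon-oxygen link stands at a C6-O3 bond order of 1.98.

How far has each bond come? C6-C9 has covered 79% of the way to its product bond order, and N2-C6 has covered 52% of the way to its product bond order. N2-C9 has covered 45% of the way to its product bond order. The three forming and breaking bonds have made 59% of their change in bond order on average. That brings us to the look of the saddle point: the blind forecast that the transition state would be late does not hold: this is a central transition state.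

We turn to how the atoms move across the saddle point. N2-C6 makes up 49% of the stretching of the three forming and breaking bonds in the imaginary mode, and N2-C9 makes up 37% of the stretching of the three forming and breaking bonds in the imaginary mode. C6-C9 makes up 14% of the stretching of the three forming and breaking bonds in the imaginary mode.

We now put the charges up, each atom with its two values. For the carbon of partner A the calculation has 0.17 e on C6 at the reactant end of the path, and next to it 0.28 e on C6 at the transition state. For the nitrogen of partner B we note -0.33 e on N2 at the reactant end of the path, and next to it -0.28 e on N2 at the transition state.

What do the frontier orbitals of the separated partners look like? Partner A has the HOMO of partner A at -10.3 eV at B3LYP-D3(BJ)/def2-SVP and the LUMO of partner A at -0.8 eV at B3LYP-D3(BJ)/def2-SVP. Partner B has the HOMO of partner B at -5.5 eV at B3LYP-D3(BJ)/def2-SVP and the LUMO of partner B at 1.1 eV at B3LYP-D3(BJ)/def2-SVP. The gap from the HOMO of partner A to the LUMO of partner B at B3LYP-D3(BJ)/def2-SVP, 11.3 eV, is larger than the gap from the HOMO of partner B to the LUMO of partner A at B3LYP-D3(BJ)/def2-SVP, 4.7 eV.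

Then comes the cost of reaching this geometry. Here we agree on the convention: barriers are counted from the separated molecules; unless something else is named they are given in electronic energy, in the gas phase, at ωB97M-V/def2-TZVP//B3LYP-D3(BJ)/def2-SVP. What does each partner pay to reach its geometry at the saddle point? The electronic distortion energy of partner A at B3LYP-D3(BJ)/def2-SVP in the gas phase, 2.8 kcal/mol, is smaller than that of partner B, 38.5 kcal/mol. There is also an electronic interaction energy of 18.3 kcal/mol between the two distorted partners at the transition state at B3LYP-D3(BJ)/def2-SVP in the gas phase. The 2.8 kcal/mol of electronic energy to distort partner A, the 38.5 kcal/mol of electronic energy to distort partner B and the electronic interaction energy of 18.3 kcal/mol between them add up to the barrier of 59.6 kcal/mol in electronic energy above the separated molecules at B3LYP-D3(BJ)/def2-SVP in the gas phase.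

The last line on the board is a 69.5 kcal/mol barrier in electronic energy above the separated molecules at ωB97M-V/def2-TZVP//B3LYP-D3(BJ)/def2-SVP in the gas phase. The blind forecast of 52.0 kcal/mol for the barrier in electronic energy above the separated molecules at ωB97M-V/def2-TZVP//B3LYP-D3(BJ)/def2-SVP in the gas phase lies 17.5 kcal/mol under the calculated value.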